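The reactant `[H]/N=[C:4]1/[CH:1](C)[C:7]1(O)[CH2:3]C` is a three-membered ring made of C4, C1 and C7. C4 carries the exocyclic imine nitrogen. C1 bears a methyl group and a hydrogen. C7 bears a hydroxyl group and an ethyl group, whose methylene carbon is C3.

Which bonds have to change to give the product `[H]/N=[C:4]([CH2:3]C)\[C:7](O)=[CH:1]/C`? The ethyl group is bonded to the imine carbon in the product, so C3-C4 forms and C3-C7 breaks. The ring is gone, so C4-C1 breaks. The drawn structures show that C7-C1 rises to a double bond, with the hydroxyl group on one of its carbons. The four reacting atoms C3, C4, C1 and C7 form a ring of four at the saddle point.

What would one expect from the structures alone? The forecaster reasoned that the hydroxyl group on C7 pushes electron density toward C7-C1, so that the ring bond C4-C1 should lengthen readily. The forecaster argued that the imine lets C4 take on electrophilic character, which would invite C3 to bond to it. The shift of a saturated carbon between two carbons was thought to be the slower-responding part, since it would find little stabilisation. The forecaster therefore expected C4-C1 to be further broken at the transition state than C3-C7, with C3 still close to C7. For the barrier, the forecaster thought that ring opening and the two groups would help, but that a neutral shift of an alkyl group with ring cleavage should remain costly.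

How long are the three bonds at the saddle point? For the migrating carbon the calculation gives that C3-C4 at the transition state, 2.11 Å, is longer than C3-C7, 2.02 Å. For the ring bond it gives that C3-C7 at the transition state, 2.02 Å, is shorter than C4-C1, 2.44 Å. On the bond from the ethyl group to its old carbon: the blind forecast of 2.05 Å for C3-C7 at the transition state came out 0.03 Å too long, which counts as a hit. On the ring bond: the forecast of 2.20 Å for C4-C1 came out 0.24 Å too short.

How far has each bond come? A word on the measure comes before that: by bond order is meant the Wiberg bond order in the IAO basis, by charge the IAO charge, at B3LYP-D3(BJ)/def2-SVP on the data set's geometries. By this measure C3-C4 has made 39% of its change in bond order at the transition state, and C3-C7 has made 61% of its change in bond order. For the ring bond, C4-C1 has made 75% of its change in bond order. The new bond can be set against the ring bond: at the transition state, C3-C4 is less advanced than C4-C1. On the two breaking bonds: the blind forecast that C4-C1 would be further along than C3-C7 at the transition state has the numbers leaning in its favour: they put C4-C1 ahead, though not by enough on every measure for a firm call. For the fourth bond the calculation finds C7-C1 with a bond order of 1.30 at the transition state.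

Where does charge sit among the four atoms? The calculation finds C1 with a charge of -0.38 e and C7 with a charge of 0.24 e. The imine carbon and the migrating carbon appear as C4 with a charge of 0.16 e and C3 with a charge of -0.21 e.

Which side does the saddle point look like? By the calculation, the transition state is central.

How high is the barrier? The convention for the energies: barriers are counted from the reactant as the data set optimised it on its own; unless something else is named they are given in electronic energy, in the gas phase, at B3LYP-D3/TZVP. The energies are the RGD1 data set's own, at B3LYP-D3/TZVP; the set assigned the saddle point to this reaction with a trained classifier and reports no path followed from it at a DFT level; bond orders and charges are ours, at B3LYP-D3(BJ)/def2-SVP on the data set's geometries. The calculation gives a 69.7 kcal/mol barrier in electronic energy at B3LYP-D3/TZVP in the gas phase (above the reactant as the data set optimised it on its own). On this height: the blind forecast of 37.0 kcal/mol for the barrier in electronic energy at B3LYP-D3/TZVP in the gas phase (above the reactant as the data set optimised it on its own) came out 32.7 kcal/mol too low.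

How do the two sides compare? The calculation gives a reaction energy in electronic energy at B3LYP-D3/TZVP in the gas phase (between the molecules of the two sides, each as the data set optimised it on its own) that comes to -24.6 kcal/mol. For the way back it gives a reverse barrier of 94.3 kcal/mol in electronic energy at B3LYP-D3/TZVP in the gas phase (above the product as the data set optimised it on its own).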